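`C[N:9]1[C:5](=[O:3])[C:2](=[O:4])[CH:10]=[C:1]1c1ccc(Cl)cc1`

When a five-membered ring sheds carbon monoxide, how much of the climb depends on the one group on C1?

Before any energy, the structures have to be read. All five members carry the same ring of N9, C5, C2, C10 and C1. A methyl group sits on N9, C5 and C2 each bear a carbonyl oxygen, and C10 and C1 are joined by a double bond. The 4-chlorophenyl member can stand for the whole change: `C[N:9]1[C:5](=[O:3])[C:2](=[O:4])[CH:10]=[C:1]1c1ccc(Cl)cc1>>C/[N:9]=[C:1](\c1ccc(Cl)cc1)[CH:10]=[C:2]=[O:4].[C-:5]#[O+:3]`. Two bonds break, N9-C5 and C5-C2, and none forms. C5 departs with O3 as carbon monoxide, and C5-O3 rises to a triple bond. The rest of the ring opens to a chain: N9-C1 rises to a double bond, C2-C10 rises to a double bond, and C10-C1 drops to a single bond.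

What differs from member to member? One group, the one on C1. That atom is bonded to N9, which loses its bond to C5, and to C10. Neither broken bond touches C1 itself, yet two of the bonds at C1 change their order, so the group stands right beside the reacting atoms.

As drawn, the five fall into two groups. In the 4-chlorophenyl member `C[N:9]1[C:5](=[O:3])[C:2](=[O:4])[CH:10]=[C:1]1c1ccc(Cl)cc1` and the 4-nitrophenyl member `C[N:9]1[C:5](=[O:3])[C:2](=O)[CH:10]=[C:1]1c1ccc([N+](=O)[O-])cc1`, a benzene ring is joined to C1, with a chlorine or a nitro group opposite the point of attachment. In the tert-butyl member `C[N:9]1[C:5](=[O:3])[C:2](=O)[CH:10]=[C:1]1C(C)(C)C`, the trifluoromethyl member `C[N:9]1[C:5](=[O:3])[C:2](=O)[CH:10]=[C:1]1C(F)(F)F` and the methyl member `C[C:1]1=[CH:10][C:2](=O)[C:5](=[O:3])[N:9]1C`, C1 bears a saturated carbon, which carries three methyl groups, three fluorines or three hydrogens.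

How high is each climb? That question needs a convention: unless something else is named, an energy here is an electronic energy at ωB97M-V/def2-TZVP on geometries from B3LYP-D3(BJ)/def2-SVP in the gas phase, and a barrier is counted from the reactant at its lowest located minimum. Start with one member from each group, side by side: the barrier in electronic energy above the reactant at its lowest located minimum at ωB97M-V/def2-TZVP//B3LYP-D3(BJ)/def2-SVP in the gas phase for the 4-chlorophenyl member, 43.2 kcal/mol, is lower than that for the tert-butyl member, 46.4 kcal/mol. Two other members, again one from each group, come next: the barrier in electronic energy above the reactant at its lowest located minimum at ωB97M-V/def2-TZVP//B3LYP-D3(BJ)/def2-SVP in the gas phase for the trifluoromethyl member, 42.3 kcal/mol, and that for the 4-nitrophenyl member, 42.6 kcal/mol, are about the same. That leaves the methyl member, for which the calculation finds a barrier of 43.9 kcal/mol in electronic energy above the reactant at its lowest located minimum at ωB97M-V/def2-TZVP//B3LYP-D3(BJ)/def2-SVP in the gas phase for the methyl member. Across all five lies a range of 4.1 kcal/mol between the lowest and the highest value of the barrier in electronic energy above the reactant at its lowest located minimum at ωB97M-V/def2-TZVP//B3LYP-D3(BJ)/def2-SVP in the gas phase in the series.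

A set of barriers alone tells a sceptic nothing about what changes alongside them, so each other quantity has to be taken on its own. The obvious candidate is the cost of the whole change, from the closed ring to the open chain and carbon monoxide, each relaxed on its own. In rising order of the reaction energy in electronic energy between the separate, relaxed molecules of the two sides at ωB97M-V/def2-TZVP//B3LYP-D3(BJ)/def2-SVP in the gas phase: the trifluoromethyl member, 28.5 kcal/mol; the 4-nitrophenyl member, 29.8 kcal/mol, and the 4-chlorophenyl member, 30.6 kcal/mol, about the same; the methyl member, 32.2 kcal/mol; the tert-butyl member, 35.2 kcal/mol. Does the reaction energy go along with the barrier here? Among the five members, in every pair that differs in both, the lower barrier in electronic energy above the reactant at its lowest located minimum at ωB97M-V/def2-TZVP//B3LYP-D3(BJ)/def2-SVP in the gas phase goes with the lower reaction energy between the separate, relaxed molecules of the two sides.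

Now the geometry: N9-C5 and C5-C2 are the two breaking bonds, and each has a length at the saddle point. For the pair with a benzene ring on C1, the optimised structures have N9-C5 at 2.08 Å and C5-C2 at 2.29 Å at the transition state of the 4-chlorophenyl member, and N9-C5 at 2.09 Å and C5-C2 at 2.27 Å at the transition state of the 4-nitrophenyl member. The other three have N9-C5 at 2.11 Å and C5-C2 at 2.37 Å at the transition state of the tert-butyl member, N9-C5 at 2.08 Å and C5-C2 at 2.24 Å at the transition state of the trifluoromethyl member, and N9-C5 at 2.09 Å and C5-C2 at 2.35 Å at the transition state of the methyl member. Does the C5-C2 distance at the transition state go along with the barrier here? Among the five members, in every pair that differs in both, the lower barrier in electronic energy above the reactant at its lowest located minimum at ωB97M-V/def2-TZVP//B3LYP-D3(BJ)/def2-SVP in the gas phase goes with the shorter C5-C2 distance at the transition state; in one further pair the barrier differs though that distance does not.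

A further measure remains, and it needs a definition: the bond orders are of Wiberg's kind, in the IAO basis, at B3LYP-D3(BJ)/def2-SVP. How much of its change has each breaking bond made at the saddle point? Take C5-C2 across the series: C5-C2 has made 70% of its change in bond order at the transition state of the trifluoromethyl member, C5-C2 has made 72% of its change in bond order at the transition state of the 4-nitrophenyl member, and C5-C2 has made 74% of its change in bond order at the transition state of the 4-chlorophenyl member. The remaining two members complete the set: C5-C2 has made 76% of its change in bond order at the transition state of the methyl member, and C5-C2 has made 79% of its change in bond order at the transition state of the tert-butyl member. For the other breaking bond, two members can serve: N9-C5 has made 73% of its change in bond order at the transition state of the trifluoromethyl member, and N9-C5 has made 74% of its change in bond order at the transition state of the tert-butyl member.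

Where, then, does the saddle point stand on the path? The transition state is late in all five members.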